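I start with what is drawn: `CO/[CH:8]=[CH:3]/[O:4][CH2:2]/[CH:9]=[CH:7]\C`. O4 joins two pieces. On one side stand C3 and C8, joined by a double bond, and C8 carries a methoxy group. On the other side stand C2, C9 and C7, and C7 carries a methyl group, cis across its double bond. The product is `CO[C@H:8]([C@H:7](C)[CH:9]=[CH2:2])[CH:3]=[O:4]`. I go through the bonds. C8-C7 forms. O4-C2 breaks. C3-O4 rises to a double bond, and C2-C9 rises to a double bond. C8-C3 drops to a single bond, and C9-C7 drops to a single bond. At the transition state the reacting atoms form a ring of six atoms, a chair.

How high is the climb? The forecaster reasoned that the methoxy group on C8 should ease the climb against an unsubstituted parent. It thought that the cis methyl group would sit pseudoaxial in the chair, and that this would take back part of the gain. For the reaction energy the forecaster argued that trading a carbon-carbon pi bond for a carbon-oxygen pi bond should release energy. It expected somewhat less release than usual, because the reactant would give up its enol ether conjugation.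

Now I need a convention: barriers are counted from the reactant at its lowest located minimum; unless something else is named they are given in electronic energy, in the gas phase, at ωB97M-V/def2-TZVP//B3LYP-D3(BJ)/def2-SVP. For this saddle point I get a 29.1 kcal/mol barrier in electronic energy above the reactant at its lowest located minimum at ωB97M-V/def2-TZVP//B3LYP-D3(BJ)/def2-SVP in the gas phase. On the height of the climb, the blind forecast of 27.0 kcal/mol for the barrier in electronic energy above the reactant at its lowest located minimum at ωB97M-V/def2-TZVP//B3LYP-D3(BJ)/def2-SVP in the gas phase lies 2.1 kcal/mol under the calculated value. The product side comes next, with a -19.5 kcal/mol reaction energy in electronic energy between the separate, relaxed molecules of the two sides at ωB97M-V/def2-TZVP//B3LYP-D3(BJ)/def2-SVP in the gas phase. The blind forecast of -19.0 kcal/mol for the reaction energy in electronic energy between the separate, relaxed molecules of the two sides at ωB97M-V/def2-TZVP//B3LYP-D3(BJ)/def2-SVP in the gas phase lies 0.5 kcal/mol over the calculated value and counts as a hit.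

Then I vary the level and keep the geometries: with the saddle point and the minima on both sides kept as optimised at B3LYP-D3(BJ)/def2-SVP, the barrier in electronic energy above the reactant at its lowest located minimum in the gas phase comes to 22.4 kcal/mol at B3LYP-D3(BJ)/def2-SVP, 29.7 kcal/mol at M06-2X/6-31G(d), 25.7 kcal/mol at PBE0-D3(BJ)/def2-SVP and 29.1 kcal/mol at ωB97M-V/def2-TZVP. I take the shifts one at a time. For the one, set against B3LYP-D3(BJ)/def2-SVP, PBE0-D3(BJ)/def2-SVP//B3LYP-D3(BJ)/def2-SVP raises the barrier, counted from the reactant at its lowest located minimum, by 3.4 kcal/mol, both in electronic energy in the gas phase. For the other, set against B3LYP-D3(BJ)/def2-SVP, M06-2X/6-31G(d)//B3LYP-D3(BJ)/def2-SVP raises the barrier, counted from the reactant at its lowest located minimum, by 7.4 kcal/mol, both in electronic energy in the gas phase.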